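The bonds to be made and broken are read from `[H]/[N:8]=[CH:4]/[C:7](O)=[C:3]=[O:2]>>O[C:7]([CH:3]=[O:2])=[C:4]=[NH:8]`: C3-H4 forms and C4-H4 breaks. Sorted by what happens to the bonds, this step stands with steps that start from one molecule, from a public data set, recomputed alike, in which likewise a carbon-hydrogen bond forms, a carbon-hydrogen bond breaks, a carbon-carbon single bond becomes a double bond and a carbon-carbon double bond becomes a single bond. In the steps of one class the same bonds change and the same ones share an atom; the members have at most 8 non-hydrogen atoms.

What is the reactant? It is a ketene that carries an imine on C7. C3 stands at the centre of the cumulated chain, doubly bonded to O2 and to C7. C7 bears a hydroxyl group and is singly bonded to C4. C4 carries H4 and a double bond to N8, and N8 carries one hydrogen.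

Where does the hydrogen go? C3 and C4 are both bonded to C7, so H4 passes across C7 from one neighbour to the other. At the saddle point, four of the six named atoms form a ring, and the other two lie outside it.

What becomes of the carbon chain? C7-C4 rises to a double bond, and C7-C3 drops to a single bond.

What is the product? It is a ketenimine with an aldehyde group on C7. C4 now bears no hydrogen and stands between two double bonds, and C3 now bears the former H4 as the aldehyde carbon.

Counted from the minimum at the reactant end of the path: electronic energies, gas phase, geometries from B3LYP-D3(BJ)/def2-SVP throughout. This step's barrier is 41.4 kcal/mol at B3LYP-D3(BJ)/def2-SVP and 46.3 kcal/mol at ωB97M-V/def2-TZVP: it moves by +4.9 kcal/mol. In its class, 194 steps computed alike, the same change comes to +2.6 kcal/mol in the median and to between +1.6 kcal/mol and +4.5 kcal/mol in eight of ten: this step lies over the upper end of that span. For a next step of this class computed alike, add the class's median to its barrier at B3LYP-D3(BJ)/def2-SVP and allow 1.9 kcal/mol either way for the barrier at ωB97M-V/def2-TZVP: it held in eight of ten or more of these steps. This step's own barriers, 41.4 kcal/mol at B3LYP-D3(BJ)/def2-SVP and 46.3 kcal/mol at ωB97M-V/def2-TZVP, differ by 4.9 kcal/mol; the class's median added gives a sum of 44.0 kcal/mol, 2.3 kcal/mol away: outside the allowance. This step is one of the 194 steps counted.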